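What barrier, what lengths of the forming bonds and what kind of transition state belong to the step `C[C:7](=[O:9])[C:5](c1ccncc1)=[C:6]=[O:1].[CH:8]#[CH:10]>>C[c:7]1[o:9][cH:8][cH:10][c:6](=[O:1])[c:5]1-c1ccncc1`?

The forecaster pictured the chain O9, C7, C5, C6 as a four-atom unit, with O9 and C6 as its two ends and O1 left outside the ring. The step drawn here, read from left to right, is a [4+2] cycloaddition of an alpha-oxoketene with an alkyne to a 4H-pyran-4-one. Partner A is `C[C:7](=[O:9])[C:5](=[C:6]=[O:1])c1ccncc1`, which bears O1, C5, C6, C7 and O9, and partner B is `[CH:8]#[CH:10]`, which bears C8 and C10.

The structures can be read as follows. In partner A, C7 is double-bonded to O9 and carries the methyl group, C5 carries the pyridyl group, and C6 is double-bonded to both C5 and O1. In partner B, C8 and C10 are joined by a triple bond. Two bonds form, O9-C8 and C6-C10. The product `C[c:7]1[o:9][cH:8][cH:10][c:6](=[O:1])[c:5]1-c1ccncc1` holds a new six-membered ring. That ring runs from O9 through C7, C5, C6, C10 and C8 back to O9.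

The forecaster reasoned that C6 would be strongly electrophilic between its two cumulated double bonds, with the pyridyl group on C5 drawing density out of the ketene system. It reasoned that O9 would be the nucleophilic end and would react with partner B only weakly at first. The forecaster expected from this contrast a C6-C10 distance at the transition state clearly shorter than the O9-C8 distance. The forecaster judged partner B a poor partner with no polarizing substituent. It reasoned that bringing two separate molecules into one ordered arrangement would add an entropic penalty to the free energy. The forecaster inferred its figure for the barrier from these two points. The forecaster assumed that both forming bonds would still be long compared with their final lengths. It concluded that the new ring would have barely begun to take shape and that the transition state would be early.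

The answer begins with the geometry of the saddle point. The path has a single stage. The saddle point has a single imaginary frequency of 473i cm-1. Of the stretching of the two forming bonds in the imaginary mode, C6-C10 makes up 72%.

The carbon-carbon contact comes out in the optimised structure with a C6-C10 distance of 2.07 Å at the transition state. The forecast of 2.10 Å for C6-C10 came out 0.03 Å too long, which counts as a hit.

On the oxygen side, the calculation has an O9-C8 distance of 2.18 Å. The forecast of 2.50 Å for O9-C8 came out 0.32 Å too long.

For comparison, the finished ring has an O9-C8 distance of 1.35 Å at the product end of the path and a C6-C10 distance of 1.47 Å.

The next matter is the state of the bonds themselves. The bond orders are of Wiberg's kind, in the IAO basis and the charges are IAO charges, at B3LYP-D3(BJ)/def2-SVP. Between the partners, the bond order of C6-C10 at the transition state, 0.33, is larger than that of O9-C8, 0.19. Inside partner B, the structure shows a bond order of 2.54 for C8-C10 at the transition state. Inside partner A, the chain of the ring shows a bond order of 1.19 for C7-C5, a bond order of 1.61 for O9-C7 and a bond order of 1.36 for C5-C6. The ketene end of partner A has a bond order of 1.99 for C6-O1. C6-C10 has made 31% of its change in bond order, and O9-C8 has made 17% of its change in bond order. On average the two forming bonds stand at 24% of their change in bond order. The blind forecast that the transition state would be early holds: the transition state is early.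

The energies remain. The level is ωB97M-V/def2-TZVP//B3LYP-D3(BJ)/def2-SVP in the gas phase and the energies are given in free energy (low modes after Grimme, 1 atm), unless something else is named; a barrier is counted from the separated molecules. The electronic energy of the saddle point can be split into the cost of distorting each partner and the interaction between the distorted partners. The electronic distortion energy of partner B at B3LYP-D3(BJ)/def2-SVP in the gas phase, 7.2 kcal/mol, is smaller than that of partner A, 17.4 kcal/mol. The 17.4 kcal/mol of electronic energy to distort partner A, the 7.2 kcal/mol of electronic energy to distort partner B and the electronic interaction energy of -7.6 kcal/mol between them add up to the barrier of 17.0 kcal/mol in electronic energy above the separated molecules at B3LYP-D3(BJ)/def2-SVP in the gas phase.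

Across the whole step, the calculation arrives at a reaction energy of -41.6 kcal/mol in free energy (low modes after Grimme, 1 atm) between the separate, relaxed molecules of the two sides at ωB97M-V/def2-TZVP//B3LYP-D3(BJ)/def2-SVP in the gas phase.

The height asked for in the question is a barrier in free energy (low modes after Grimme, 1 atm) above the separated molecules at ωB97M-V/def2-TZVP//B3LYP-D3(BJ)/def2-SVP in the gas phase that comes to 35.0 kcal/mol. The blind forecast of 30.0 kcal/mol for the barrier in free energy (low modes after Grimme, 1 atm) above the separated molecules at ωB97M-V/def2-TZVP//B3LYP-D3(BJ)/def2-SVP in the gas phase came out 5.0 kcal/mol too low.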